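`COC(=O)Oc1cccc([C:6]#[N+:5][S-:1])c1.Cl[C:7]#[CH:9]`

Two bonds have to be made, C6-C9 and S1-C7, and no bond is drawn as breaking. The reaction as drawn is `COC(=O)Oc1cccc([C:6]#[N+:5][S-:1])c1.Cl[C:7]#[CH:9]>>COC(=O)Oc1cccc(-[c:6]2[n:5][s:1][c:7](Cl)[cH:9]2)c1`. The step drawn here, read from left to right, is a 1,3-dipolar cycloaddition of a nitrile sulfide to an alkyne. The nitrile sulfide `COC(=O)Oc1cccc([C:6]#[N+:5][S-:1])c1` carries a chain of three atoms on its benzene ring: C6 is bonded to the ring and joined to N5 by a triple bond, N5 bears a formal positive charge, and S1, the terminal atom, bears a formal negative charge. The methyl carbonate group stands on the same ring, meta to C6, and takes part in neither new bond. The alkyne `[CH:9]#[C:7]Cl` has only two carbons: C7 bears the chlorine, C9 bears the hydrogen, and the triple bond runs between them. The labels pair the ends of the two partners: C6 meets C9, and S1 meets C7. C7 therefore ends up bonded to S1 while keeping its chlorine, and C9 ends up bonded to C6 while keeping its hydrogen. C6-N5 and C9-C7, drawn as triple bonds on the left, are ring bonds on the right. The product `COC(=O)Oc1cccc(-c2cc(Cl)sn2)c1` holds a five-membered ring with sulfur and nitrogen side by side, and the benzene ring with its methyl carbonate group is carried over as drawn.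

What the structures leave open is where the transition state lies on the path and how high it stands. For the numbers that follow, unless something else is named, an energy here is an electronic energy at B3LYP-D3(BJ)/def2-SVP in the gas phase, and a barrier is counted from the complex of the two partners. As for the bonds, the charges are IAO charges and the bond orders are of Wiberg's kind, in the IAO basis. Where does the transition state lie? The transition state lies at 22% of the stretch of the path in which the bonds change, and judged by how far the bond changes have come, the transition state is early. How high does it stand? The climb comes out as a barrier of 15.5 kcal/mol in electronic energy above the complex of the two partners at B3LYP-D3(BJ)/def2-SVP in the gas phase. Beside it stands a barrier of 17.2 kcal/mol in electronic energy above the complex of the two partners at ωB97M-V/def2-TZVP//B3LYP-D3(BJ)/def2-SVP in the gas phase. Along the path the bonds change in one stage.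

The atom pairs to read along the path are C6 with C9 and S1 with C7. In the calculation, 25% into the stretch of the path in which the bonds change, the electronic energy at B3LYP-D3(BJ)/def2-SVP in the gas phase stands at 15.4 kcal/mol above the complex of the two partners; C6-C9 is 2.27 Å long (bond order 0.27), S1-C7 is 2.74 Å long (0.24). The same pairs, C6 with C9 and S1 with C7, are read once more. 100% into that stretch the energy stands at -66.6 kcal/mol; C6-C9 is 1.48 Å long (bond order 1.18), S1-C7 is 1.88 Å long (1.07). The point at 100% of that stretch is not the path's end: its energy stands 10.2 kcal/mol above the minimum at the product end of the path. The step carries a reaction energy of -76.8 kcal/mol in electronic energy between the minima at the two ends of the path at B3LYP-D3(BJ)/def2-SVP in the gas phase. B3LYP-D3(BJ)/def2-SVP puts this step's reaction energy too high: on the same geometries ωB97M-V/def2-TZVP gives -85.1 kcal/mol.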